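Start with what the drawing shows. The reactant `C/N=[C:4]1/[O:9][C:3](C)=[CH:7]1` is a ring of four atoms: O9, C3, C7 and C4. C4 carries the exocyclic imine nitrogen with its methyl group and is bonded to both O9 and C7. C3 carries a methyl group and is drawn with a double bond to C7, which bears only a hydrogen. The products are methyl isocyanate, `CN=[C:4]=[O:9]`, and propyne, `[CH:7]#[C:3]C`. To get there the ring has to be cut across. C3-O9 breaks and C4-C7 breaks. C4-O9 rises to a double bond, and C3-C7 goes from the drawn double bond to the triple bond of the alkyne.

What would one say from the structures alone? The forecaster reasoned that the carbon-oxygen bond C3-O9 was the weaker and more polarised of the two breaking bonds. It reasoned that the oxygen could spread its added electron density over the nitrogen, carbon and oxygen unit, and that the methyl group on C3 would support positive character growing at that carbon. Cutting C4-C7 at the outset would, in the forecaster's view, put negative charge on the unsubstituted C7 with no support, so that bond was expected to give way after the carbon-oxygen bond. The forecaster assumed a single transition state with no intermediate, so the path should run in one uneven stage. On the height of the climb the forecaster argued that the opening of the small ring and a stable cumulene product would keep the cost down. It judged that the same two factors should put the transition state around the middle of the path.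

Now the computed path. Two conventions come ahead of the numbers: energies are given in electronic energy at B3LYP-D3(BJ)/def2-SVP in the gas phase, unless something else is named, and a barrier is counted from the minimum at the reactant end of the path. Also, the charges are IAO charges and the bond orders are of Wiberg's kind, in the IAO basis.

The place to begin is the reactant end, with an eye on the two ring bonds that have to go. There, 4% into the stretch of the path in which the bonds change, the electronic energy at B3LYP-D3(BJ)/def2-SVP in the gas phase stands at 6.5 kcal/mol above the minimum at the reactant end of the path; C4-C7 is 1.49 Å long (bond order 1.00), C3-O9 is 1.55 Å long (0.89).

Next, look at the top of the profile and check the same two bonds again. In the calculation, 58% into that stretch the energy stands at 48.8 kcal/mol; C4-C7 is 1.73 Å long (bond order 0.59), C3-O9 is 2.17 Å long (0.17).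

That point is the summit, which means a barrier in electronic energy above the minimum at the reactant end of the path at B3LYP-D3(BJ)/def2-SVP in the gas phase that comes to 48.8 kcal/mol. A single-point energy on the same geometries yields a barrier in electronic energy above the minimum at the reactant end of the path at ωB97M-V/def2-TZVP//B3LYP-D3(BJ)/def2-SVP in the gas phase that comes to 54.4 kcal/mol. On the height of the climb, the blind forecast of 31.0 kcal/mol for the barrier in electronic energy above the minimum at the reactant end of the path at B3LYP-D3(BJ)/def2-SVP in the gas phase came out 17.8 kcal/mol too low.

How many stages does the path have? The blind forecast that the path would run in one stage holds: the path runs in one stage.

Which of the two cuts comes first? Here the forecast that C3-O9 would change before C4-C7 along the path holds: along the path C4-C7 lags behind C3-O9.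

That leaves the location of the summit along the bond changes: the forecast that the transition state would be central does not hold: judged by how far the bond changes have come, the transition state is late.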